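`CC[n:1]1[n:3][c:2](-c2ccc(F)cc2)[o:9][c:8]1=O`

Reading this one as a synthetic chemist, I start with what hangs on the ring: an ethyl group on N1, a para-fluorophenyl group on C2, and a carbonyl oxygen on C8, as the drawn reaction has it: `CC[n:1]1[n:3][c:2](-c2ccc(F)cc2)[o:9][c:8]1=O>>CC[N-:1][N+:3]#[C:2]c1ccc(F)cc1.O=[C:8]=[O:9]`. As drawn, from left to right, this step is a loss of carbon dioxide from a 1,3,4-oxadiazol-2(3H)-one to a nitrile imine.

The starting material is a five-membered ring running from N1 to N3, on to C2, on to O9, on to C8 and back to N1. N3 and O9 carry no group of their own, and none of the five ring atoms bears a hydrogen. The ethyl group is tied to N1 through its methylene carbon. The aryl ring is tied to C2 through the carbon opposite the fluorine.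

Two bonds break: C2-O9 and N1-C8. These two cuts take C8 and O9 out of the ring as one unit, and with its carbonyl oxygen that unit is the carbon dioxide on the right. C8-O9, a single bond in the ring, rises to a double bond there. The other product is an open chain of three heavy atoms, C2, N3 and N1, with the aryl ring at the C2 end and the ethyl group at the N1 end. C2-N3 is drawn double in the ring and triple in this chain. N3 carries a formal positive charge in the chain, and N1 a formal negative charge. As drawn, one neutral molecule gives two products, and no bond forms between atoms that were apart.

Barriers are heights above the reactant at its lowest located minimum; the level is B3LYP-D3(BJ)/def2-SVP throughout, and the kind of energy is electronic; nothing was optimised in a solvent model: the gas-phase geometries are kept, and the energy in such a model is computed on them as they are. The barrier of this step is 50.0 kcal/mol in a conductor-like polarizable continuum model of acetonitrile, 50.7 kcal/mol in the SMD (solvation model based on density) continuum model of acetonitrile; the shift with the change of model is +0.7 kcal/mol. With 111 steps of this class counted, the same change of model shifts the barrier by +0.5 kcal/mol in the median, and by +0.2 kcal/mol to +0.8 kcal/mol in eight of ten; this step is one of the counted; it lies within that span. Turning to a further step of this class, the barrier in the SMD model of acetonitrile is estimated as the one in the conductor-like model of acetonitrile plus 0.5 kcal/mol; the margin that goes with the estimate is 0.3 kcal/mol, the farthest that the span runs from its median; the margin speaks of the shift alone and leaves open whether either model is right; more than half of the median shift is margin here (0.3 kcal/mol of 0.5 kcal/mol): the direction carries to a further step, the size much less so. This step's barrier by the rule is 50.0 kcal/mol plus 0.5 kcal/mol, which is 50.5 kcal/mol; the calculation in the SMD model of acetonitrile gives 50.7 kcal/mol; the two lie 0.2 kcal/mol apart, inside the margin; had nothing been added, 0.7 kcal/mol would lie between the two.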